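Notes to self on the cycloaddition of `N#C[C:6]#[N+:4][O-:5]` with `O=C/[CH:3]=[CH:7]/Cl`, forecast first, calculation after.

On seeing the structures, the forecaster thought of a ring closure in which the three-atom unit of one molecule adds across the carbon-carbon double bond of the other in one event. The drawn product `N#C[C:6]1=[N:4][O:5][C@H:3](C=O)[C@H:7]1Cl` has a ring of five atoms. C6-C7 forms and O5-C3 forms; C3 carries the formyl group and C7 carries the chlorine. For naming: partner A is `N#C[C:6]#[N+:4][O-:5]`, which bears N4, O5 and C6, and partner B is `O=C/[CH:3]=[CH:7]/Cl`, which bears C3 and C7.

How the forecaster got to a barrier. It reasoned that the cyano group on C6 would drain density from its molecule, and it reasoned that the formyl group and the chlorine would leave the alkene a weak donor. The forecaster concluded that the orbital match should be poor, so it expected a barrier somewhat above that of an unsubstituted pair. It thought that conjugation with the formyl group might give some help at C3.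

How it got to the lengths. The forecaster argued that C6 should be the more polarizable end of its unit and that C7 should be the natural electrophilic site. It therefore expected C6-C7 to be the shorter of the two new contacts at the transition state, and it expected the oxygen to approach C3 more reluctantly.

How it got to the position. The forecaster pictured both contacts as still long against their final values, with the alkene carbons expected to stay close to flat. It reasoned that an exothermic closure building two sigma bonds should have an early transition state.

Now the calculation, geometry first. The reacting atoms form a ring of five atoms at the saddle point, with the formyl group s-cis to the reacting C3-C7 double bond. The optimised structure has C6-C7 measuring 2.12 Å at the transition state. On that carbon-carbon distance, the forecast of 2.20 Å for C6-C7 was 0.08 Å too long, which counts as a hit. The other contact comes out as O5-C3 measuring 2.36 Å. The forecast of 2.45 Å for O5-C3 was 0.09 Å too long, which counts as a hit.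

Next, how far the bonds have come. A convention is needed here: charges are IAO charges and bond orders are Wiberg bond orders in the IAO basis, at B3LYP-D3(BJ)/def2-SVP. In these terms C6-C7 stands at 34% of its change in bond order at the transition state, and O5-C3 stands at 22% of its change in bond order. As an overall figure, on average the two forming bonds stand at 28% of their change in bond order. Regarding where the saddle point lies on the path: the blind forecast that the transition state would be early holds: the transition state is early.

Energies close these notes. Convention, stated once: unless something else is named, an energy here is an electronic energy at ωB97M-V/def2-TZVP on geometries from B3LYP-D3(BJ)/def2-SVP in the gas phase, and a barrier is counted from the separated molecules. The geometry level alone yields a barrier in electronic energy above the separated molecules at B3LYP-D3(BJ)/def2-SVP in the gas phase that comes to 11.2 kcal/mol. Its breakdown is worth keeping: the 20.6 kcal/mol of electronic energy to distort partner A, the 6.0 kcal/mol of electronic energy to distort partner B and the electronic interaction energy of -15.4 kcal/mol between them add up to the barrier of 11.2 kcal/mol in electronic energy above the separated molecules at B3LYP-D3(BJ)/def2-SVP in the gas phase. With the refined energies the calculation finds a barrier in electronic energy above the separated molecules at ωB97M-V/def2-TZVP//B3LYP-D3(BJ)/def2-SVP in the gas phase that comes to 15.0 kcal/mol. For the height of the climb, the blind forecast of 12.0 kcal/mol for the barrier in electronic energy above the separated molecules at ωB97M-V/def2-TZVP//B3LYP-D3(BJ)/def2-SVP in the gas phase was 3.0 kcal/mol too low.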